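Notes to self on this step, so I can rebuild it later from the drawing alone.

Reactant end of the path: two molecules, each still bonded as drawn on the left. The whole step: `CC(C)[C:1]#[N+:7][O-:9].CCC[C:6]#[N:2]>>CCC[c:6]1[o:9][n:7][c:1](C(C)C)[n:2]1`. On the left, C1 carries the isopropyl group and is triple-bonded to N7. N7 carries the formal plus charge and is bonded to O9, which carries the formal minus charge. So C1, N7 and O9 make a chain of three atoms with a carbon at one end and an oxygen at the other. In the partner, C6 carries the propyl chain and is triple-bonded to N2.

As drawn, from left to right, this step is a 1,3-dipolar cycloaddition of a nitrile oxide to a cyano group.

Two bonds form: C1-N2 and O9-C6. The pairing: carbon C1 meets nitrogen N2, and oxygen O9 meets carbon C6. Nothing breaks and no atom leaves. On the right, the atoms C1, N7, O9, C6 and N2 make up a ring of five atoms. Walking round it from C1: N7, then O9, then C6, then N2, and back to C1. N2 sits between the two carbons, and the isopropyl group and the propyl chain stay on C1 and C6. C1-N7 and N2-C6, triple as drawn on the left, are ring bonds on the right.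

Now the walk along the path, with two conventions to keep straight. Unless something else is named, barriers are counted from the complex of the two partners and given in electronic energy, in the gas phase, at B3LYP-D3(BJ)/def2-SVP. Bond orders are Wiberg bond orders in the IAO basis.

Where does the transition state lie? The transition state is reached at 33% of the stretch of the path in which the bonds change. How far have the bond changes come there? Judged by how far the bond changes have come at the transition state, 23% on average (under 40% early, over 60% late), the transition state is early; the per cent of the stretch says where it lies on the way, which is another measure.

At this place, look at the pair C1 and N2 and the pair O9 and C6: 33% into the stretch of the path in which the bonds change, the electronic energy at B3LYP-D3(BJ)/def2-SVP in the gas phase stands at 17.7 kcal/mol above the complex of the two partners; C1-N2 is 2.04 Å long (bond order 0.32), O9-C6 is 2.21 Å long (0.23).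

How high is the barrier? This step has a barrier of 17.7 kcal/mol above the complex of the two partners, in electronic energy at B3LYP-D3(BJ)/def2-SVP in the gas phase. Beside it stands a barrier of 19.0 kcal/mol above the complex of the two partners, in electronic energy at ωB97M-V/def2-TZVP//B3LYP-D3(BJ)/def2-SVP in the gas phase. The path has a single stage.

C1-N2 and O9-C6 again, at a second point of the path: 77% into the stretch of the path in which the bonds change, the electronic energy at B3LYP-D3(BJ)/def2-SVP in the gas phase stands at 12.7 kcal/mol below the complex of the two partners; C1-N2 is 1.52 Å long (bond order 1.00), O9-C6 is 1.75 Å long (0.75).

From the point at 77% of that stretch the energy has 34.6 kcal/mol yet to fall to the minimum at the product end of the path. The step as a whole has a reaction energy that comes to -47.3 kcal/mol between the minima at the two ends of the path, in electronic energy at B3LYP-D3(BJ)/def2-SVP in the gas phase.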